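Your question concerns the cost of this step, and the answer opens with the groups next to the metal. Here is the step: `[Rh+2:3]<-1<-2<-3<-4([O:1]C(C(C)(C)C)=[O:6])(<-[n:4]5c(cc(C(O)=O)cc5-c5ccnc[cH:5]5)CNc5c(cc(cc5)F)C)<-[cH]5[cH]4[cH]3[cH]1[cH-]52>>[Rh+2:3]<-1<-2<-3<-4<-5(<-[cH]6[cH]4[cH-]3[cH]2[cH]16)(<-[O:1]=C(C(C)(C)C)[OH:6])[c:5]1cnccc1-c1cc(cc([n:4]51)CNc1c(C)cc(cc1)F)C(O)=O`. The ligands of Rh3 at the start include cyclopentadienyl and pivalate. The ring nitrogen N4 holds Rh3 as well, O1 of the pivalate sits on the metal, and O6 stays free. C5 lies on the outer pyridine ring, joined to the ring of N4. The drawing omits it, but at the start C5 is in contact with Rh3. What happens here is a carbon-hydrogen cleavage at rhodium in which a bound carboxylate takes the hydrogen. In the drawing Rh3-C5 and H5-O6 form while C5-H5 breaks. The origin of both energies and geometries is OrbMol v2 (a neural network potential). The system carries one positive charge, with no counterion. The other steps of the cycle were not calculated.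

A forecaster saw the structures, the kind of step and a remark on the starting form, and no number. It reasoned that the start was already well organised, with N4 on the metal, O6 free and C5 touching Rh3, so that most of the cost lay in carrying H5 from C5 to O6 and the barrier ought to be modest. It judged the plain cyclopentadienyl ring a weaker donor than a fully methylated one, which left the cationic rhodium electrophilic and helped the transfer. It took the pyridyl ring bearing C5 for electron-poor, with a relatively acidic carbon-hydrogen bond and a strong aryl-metal bond to come, though a weaker donor in the starting contact. It counted pivalate a good internal base and set aside the remote acid and aminomethyl arm as minor. It pictured a fairly central saddle point, somewhat late in metal-carbon bonding, and a slightly downhill step, with the strong metal-aryl bond offsetting the loss of the metal-carboxylate bond.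

OrbMol v2 aims to copy ωB97M-V/def2-TZVPD; a small network taught at this level on like steps corrected the electronic energies. The electronic energies contain no zero-point energy, while a hydrogen moves in this step. Numbers mean gas-phase electronic energy, counted from the starting form. The step passes through a saddle point 9.2 kcal/mol above the start. The barrier rests on one starting conformer. The barrier counts from the form with a free carboxylate arm, not from the chelate. On the barrier the forecaster named 10.0 kcal/mol, which is 0.8 kcal/mol too high. The end lies 11.4 kcal/mol below the start, which leaves a return barrier of 20.6 kcal/mol. The guess of -3.0 kcal/mol for end minus start ended up 8.4 kcal/mol too high. Rh3, N4 and C5 share a ring in the end form, with pivalic acid held through O1 and the former H5 on O6.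

Now follow the bonds themselves. Rh3-C5 is 2.45 Å at the outset, 2.20 Å at the top and 2.02 Å at the finish. On Rh3-C5 at the saddle the forecaster gave 2.15 Å, which is 0.05 Å too short. C5-H5 moves from 1.08 Å at the outset to 1.26 Å at the top. For C5-H5 at the saddle point the forecast came to 1.33 Å, 0.07 Å too long. H5-O6 goes from 1.41 Å at the top to 0.98 Å at the finish. Rh3-O1 comes to 2.07 Å at the top, against 2.03 Å at the outset and 2.14 Å at the finish. At the top the angle C5-H5-O6 comes to 168°, and at the top the angle O1-Rh3-C5 comes to 101°. The angle N4-Rh3-C5 passes from 78° at the top to 79° at the finish.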